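`[Pd+:3]<-1<-2(<-[CH:6](=[CH2:4]1)C#N)([c:5]1cc(Br)cc(/C(=N/NC(N)=S)c3cc(cc(c3)O)O)c1)<-[P:2](CC[P:1]2(C(C)C)C(C)C)(C(C)C)C(C)C`

The nitrile, the bromine, the dihydroxyphenyl ring and the thiosemicarbazone arm stay untouched on both sides of this step, and the chelate ring through P1 and P2 stays on Pd3 as well. Your question concerns everything else: what does the aryl shift cost in energy? Here is the step, and it pays to read it from the metal outward.

`[Pd+:3]<-1<-2(<-[CH:6](=[CH2:4]1)C#N)([c:5]1cc(Br)cc(/C(=N/NC(N)=S)c3cc(cc(c3)O)O)c1)<-[P:2](CC[P:1]2(C(C)C)C(C)C)(C(C)C)C(C)C>>[Pd+:3]<-1<-2(<-[P:2](CC[P:1]2(C(C)C)C(C)C)(C(C)C)C(C)C)[C@@H:6](C#N)[CH2:4][c:5]12cc(Br)cc(c2)/C(=N/NC(N)=S)c1cc(O)cc(c1)O`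

In the starting complex Pd3 carries bis(diisopropylphosphino)ethane, and the complex holds one positive charge overall, with no counterion. The remaining sites on Pd3 hold C5 of the aryl ring and the alkene C6-C4, with the nitrile on C6 and two hydrogens on C4. What happens here is the shift of an aryl carbon from cationic palladium to a bound alkene. As drawn, C5-C4 forms, Pd3-C4 breaks, C6-C4 drops from a double to a single bond, Pd3-C6 turns from a dative into a single bond and Pd3-C5 loosens. Coordinates and energies come from OrbMol v2 (a neural network potential). The alkene starts in the plane of the other ligands, so no turn from an upright form is in the barrier. This is one step of the cycle, from a complex taken as formed. On Pd3, C5 lies opposite P2 at the start and C6 opposite P1 at the end, and no rearranged form was calculated.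

The forecaster had the drawing, the kind of step, the method and a note on the starting form, and no number. It reasoned that the alkene needed little reorganisation before C5 moved to C4, the unsubstituted end, with palladium staying on C6, where the nitrile stabilised the developing bond from metal to carbon. It took the cationic metal as strongly electrophilic and the polarised, electron-poor alkene as a good acceptor for the migrating aryl group. It judged that the isopropyl groups crowded the starting complex, that a move toward a compact cyclic arrangement would relieve some strain, and that P2, a strong donor, weakened Pd3-C5 and aided migration. It gave the bromo and aryl-imine substituents, meta to C5, only a minor drag on the migration. From these reasons the forecaster expected a moderate barrier. At the transition state it pictured C5 and C4 still clearly unjoined and the metal only a little further from C5, with the ipso carbon held through its pi system. It then weighed a new carbon-carbon sigma bond and a metal-alkyl bond against the lost pi-bound alkene and metal-aryl bond, let the aryl ring partly refill the vacant site from the side, and called the step exothermic.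

Now the calculation, beginning with the new bond. In the reactant form C5-C4 is 2.61 Å, at the saddle point 2.05 Å, in the product form 1.51 Å. The forecast of 2.01 Å for C5-C4 at the transition state came out 0.04 Å too short. Next, follow the hold of the metal on that same aryl carbon. Pd3-C5 is 2.07 Å in the reactant form and 2.15 Å at the saddle. On Pd3-C5 at the transition state the forecaster gave 2.14 Å, which is 0.01 Å too short. Then turn to the alkene and its link to the metal. Pd3-C4 passes from 2.35 Å through 2.30 Å at the saddle to 2.73 Å. In the reactant form C6-C4 is 1.36 Å, at the transition state 1.43 Å, in the product form 1.53 Å. At the transition state Pd3-C6 is 2.15 Å, in the product form 2.10 Å. At the end C5 still fills a site on Pd3, and the drawing gives this looser hold as an arrow. The phosphorus atoms answer at the metal. Pd3-P2 moves from 2.39 Å in the reactant form to 2.32 Å at the transition state and to 2.26 Å in the product form, and in the reactant form Pd3-P1 is 2.29 Å, at the transition state 2.32 Å, in the product form 2.38 Å. OrbMol v2 was fitted to ωB97M-V/def2-TZVPD, and a small network taught at that level on similar steps corrected the electronic energies. That brings us to your question. The measure is gas-phase electronic energy, from the starting minimum. The step climbs to a saddle point 6.2 kcal/mol above the start. The barrier belongs to a single starting conformer. On the barrier the forecaster offered 15.0 kcal/mol, which is 8.8 kcal/mol too high. Now compare the two ends of the step. Counted from the start, the final form is 24.2 kcal/mol lower, and the final form faces a return barrier of 30.4 kcal/mol. For the end minus the start the forecast came to -14.0 kcal/mol, 10.2 kcal/mol too high.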